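Start with what is drawn. The reactant `C[Si](C)(C)C[C@H:1]1[CH:8]=[CH:7][CH2:9][N:6]=[N:5]1` is a six-membered ring. Its atoms run C1, C8, C7, C9, N6 and N5, and N5 closes back onto C1. C1 bears a hydrogen and the trimethylsilylmethyl group, and C9 is a plain methylene end bound to N6. Between them lie C8 and C7, joined by a double bond, and N6 and N5 are joined by a second double bond.

Which bonds have to change? C1-N5 breaks and C9-N6 breaks, and N6 and N5 leave as dinitrogen, `N#N`. C1-C8 rises to a double bond, C7-C9 rises to a double bond, N5-N6 rises to a triple bond, and C8-C7 drops to a single bond. That list stands for both paths. What separates them is the name of the new alkene: the E-alkene path ends in `C=C/C=C/C[Si](C)(C)C`, the Z-alkene path in `C=C/C=C\C[Si](C)(C)C`.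

What might one expect from the structures alone? The forecaster pictured the four carbons lining up as an s-cis-like diene during the loss of the nitrogen pair. It reasoned that the substituent on C1 could point outward to give the E double bond or inward to give the Z double bond. The forecaster argued that a silicon-bearing group pressed into the bay of the forming diene would suffer a penalty. The forecaster expected that the E-alkene path would have the lower barrier. It reasoned that the penalty would be only partly developed at the transition state. It inferred a size for the gap from that partial penalty.

Barriers are counted from the reactant at its lowest located minimum; unless something else is named they are given in electronic energy, in the gas phase, at ωB97M-V/def2-TZVP//B3LYP-D3(BJ)/def2-SVP. On the order of the two barriers, the blind forecast that the E-alkene path would have the lower barrier holds: the barrier in electronic energy above the reactant at its lowest located minimum at ωB97M-V/def2-TZVP//B3LYP-D3(BJ)/def2-SVP in the gas phase on the E-alkene path, 10.5 kcal/mol, is lower than that on the Z-alkene path, 16.0 kcal/mol. The blind forecast of 3.5 kcal/mol for the gap by which the E-alkene path would lie below the other, both barriers taken in electronic energy above the reactant at its lowest located minimum at ωB97M-V/def2-TZVP//B3LYP-D3(BJ)/def2-SVP in the gas phase, came out 2.0 kcal/mol too small, which counts as a hit. The E-alkene path is favoured over the Z-alkene path, of the paths computed, and the barrier in electronic energy above the reactant at its lowest located minimum at ωB97M-V/def2-TZVP//B3LYP-D3(BJ)/def2-SVP in the gas phase of the Z-alkene path lies 5.5 kcal/mol above that of the E-alkene path.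

A sceptic asks at once how much of this hangs on the method. The barrier in electronic energy above the reactant at its lowest located minimum at B3LYP-D3(BJ)/def2-SVP in the gas phase on the E-alkene path, 8.0 kcal/mol, is lower than that on the Z-alkene path, 12.5 kcal/mol. Is the fork already visible in the products? The reaction energy in electronic energy between the separate, relaxed molecules of the two sides at ωB97M-V/def2-TZVP//B3LYP-D3(BJ)/def2-SVP in the gas phase on the E-alkene path, -38.2 kcal/mol, and that on the Z-alkene path, -37.7 kcal/mol, are about the same.

That leaves the structures at the top of each barrier. How long are C1-N5 and C9-N6 there? C9-N6 at the E-alkene transition state, 1.78 Å, is shorter than C1-N5, 1.85 Å. C1-N5 at the Z-alkene transition state, 1.84 Å, and C9-N6, 1.85 Å, are about the same.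

Distances alone leave a further question open: how far along does each saddle point stand, and how far has each bond come? By bond order is meant the Wiberg bond order in the IAO basis, at B3LYP-D3(BJ)/def2-SVP. On the position along the path, the transition state is early in both paths. C1-N5 and C9-N6 are about equally far along at the E-alkene transition state, and at the Z-alkene transition state, C9-N6 and C1-N5 are about equally far along.

Where, then, do the two structures part? The two paths are about the same in the C1-N5 distance and the share of its change in bond order that C1-N5 has made, all at the transition state. The bond left to ask about is C9-N6. On its distance, C9-N6 at the Z-alkene transition state, 1.85 Å, is longer than that bond at the E-alkene transition state, 1.78 Å. On its bond order, the share of its change in bond order that C9-N6 has made at the E-alkene transition state, 33%, is smaller than that at the Z-alkene transition state, 40%.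

Does the C9-N6 distance go along with the barrier in this pair?

In this pair the lower barrier in electronic energy above the reactant at its lowest located minimum at ωB97M-V/def2-TZVP//B3LYP-D3(BJ)/def2-SVP in the gas phase goes with the shorter C9-N6 distance at the transition state.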